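`C[N+:3](=[CH2:1])[N-:6]C(=O)C(F)(F)F.CNC(=O)[CH:4]=[CH2:5]>>CNC(=O)[C@@H:4]1[N:6](C(=O)C(F)(F)F)[N:3](C)[CH2:1][CH2:5]1`

`C[N+:3](=[CH2:1])[N-:6]C(=O)C(F)(F)F.COC(=O)[CH:4]=[CH2:5]>>COC(=O)[C@H:4]1[N:6](C(=O)C(F)(F)F)[N:3](C)[CH2:1][CH2:5]1`

The pair shown is made of two reactions of a single class: each time, from left to right as drawn, a 1,3-dipolar cycloaddition of an azomethine imine to an alkene.

The single change between the two structures is the group on C4: a methylcarbamoyl group in the methylcarbamoyl member, a methoxycarbonyl group in the methoxycarbonyl member. The left-hand side of each reaction holds two separate molecules. One of them is common to both members: an azomethine imine in which N3 bears a methyl group and a positive formal charge, has a double bond to the methylene carbon C1, and has a single bond to N6. N6 bears a negative formal charge and a trifluoroacetyl group. The other molecule is the alkene with the double bond C5-C4, where C5 is a terminal methylene carbon and C4 bears one hydrogen and the varied group. The right-hand side of each reaction is one uncharged molecule with a five-membered ring of C1, N3, N6, C4 and C5. Two bonds are new there: C1-C5 forms and N6-C4 forms. C1-N3 drops to a single bond, and C5-C4 drops to a single bond. The varied group sits on C4 on both sides, as a substituent of the alkene on the left and of the ring on the right, so it stands on an atom whose bonds change. Its carbonyl carbon is the atom joined to C4. The atom that tells the two groups apart, nitrogen in the methylcarbamoyl member and oxygen in the methoxycarbonyl member, lies one bond beyond that carbonyl carbon and carries a methyl group.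

The same structures, those optimised at B3LYP-D3(BJ)/def2-SVP, are used at both levels; a difference of 1.0 kcal/mol or less is too close to call; above that, the lower reaction energy is the more negative or less positive one; right-hand side less left-hand side, taken between the separate, relaxed molecules of the two sides: that is either member's reaction energy; the reaction energies compared are electronic ones, for the gas phase.

Taken at M06-2X/def2-TZVP, the reaction energy is -48.6 kcal/mol in the methylcarbamoyl member's case and -43.0 kcal/mol in the methoxycarbonyl member's; the difference comes to 5.6 kcal/mol, and the lower value belongs to the methylcarbamoyl member.

The reaction energies at ωB97M-V/def2-TZVP are -51.4 kcal/mol (the methylcarbamoyl member) and -45.8 kcal/mol (the methoxycarbonyl member): a difference of 5.6 kcal/mol, and the methylcarbamoyl member lies lower.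

On paper, the methoxycarbonyl member's reaction forwards and the methylcarbamoyl member's backwards add up to an exchange, whose energy is the methoxycarbonyl member's reaction energy less the methylcarbamoyl member's.

From M06-2X/def2-TZVP to ωB97M-V/def2-TZVP, -2.8 kcal/mol is the shift of the methylcarbamoyl member's reaction energy and -2.8 kcal/mol that of the methoxycarbonyl member's; the difference is +5.6 kcal/mol both times: unchanged to the tenth.

In this class, where 288 pairs of 303 reactions are counted, the median shift of a reaction energy is 2.9 kcal/mol in size, the median change of a difference 0.2 kcal/mol; eight in ten differences change by 0.5 kcal/mol or less; for the 196 pairs that can be ranked at M06-2X/def2-TZVP, the ranking at ωB97M-V/def2-TZVP is the same in 187, reversed in none and too close to call in 9; the pairs counted for the class include this pair.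

On a further pair from this class, the difference at M06-2X/def2-TZVP is kept as the estimate at ωB97M-V/def2-TZVP, with 0.5 kcal/mol either way covering eight cases out of ten; the lower member stays the lower in 187 of 196 pairs that can be ranked; one reaction energy alone shifts by 2.9 kcal/mol in the median, at least double the 0.2 kcal/mol of a difference; whether either level is right in itself, these counts do not say.

In this pair the difference is the same to the tenth at both settings, within the rule's 0.5 kcal/mol; the methylcarbamoyl member stays the lower member, at M06-2X/def2-TZVP and at ωB97M-V/def2-TZVP.

How often such an estimate holds was counted on some computed cases of the class; for further cases it may hold less often.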